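Read from the structures in `O=C(C(F)(F)F)[c:4]1nc[cH:8][n:9][n:2]1.CCOC(=O)C[C:6]#[CH:1]>>CCOC(=O)C[c:6]1[c:4](C(=O)C(F)(F)F)nc[cH:8][cH:1]1.[N:9]#[N:2]`, C4 of the ring carries a carbonyl group that bears a trifluoromethyl group, and it is bonded to N2 and to a second ring nitrogen. C8 carries a hydrogen and is bonded to N9, and N2 and N9 are bonded to each other. On the alkyne, C1 is the terminal carbon with its hydrogen, and C6 carries a methylene group attached to the ethyl ester group. As drawn, from left to right, this step is a Diels-Alder reaction of a triazine or pyridazine with an alkyne in which dinitrogen leaves in the same kinetic step. From the saddle point the path followed at this level leads down to the aromatic ring and dinitrogen and passes the bicyclic adduct's geometry without stopping at a minimum. Partner A is `O=C([c:4]1nc[cH:8][n:9][n:2]1)C(F)(F)F`, which bears N2, C4, C8 and N9, and partner B is `[CH:1]#[C:6]CC(=O)OCC`, which bears C1 and C6. C4-C6 and C8-C1 form; C4-N2 and N9-C8 break, and N2 and N9 depart joined as dinitrogen.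

How far has each of these four bonds come at the saddle point, do the two ring bonds keep pace with the new bonds, and which partner gives electrons? The optimised transition state, with a single imaginary frequency of 504i cm-1, has lengths of 2.46 Å for C4-C6 and 1.99 Å for C8-C1 and 1.39 Å for C4-N2 and 1.39 Å for N9-C8 at the transition state. The ring bonds begin at C4-N2 measuring 1.34 Å at the reactant end of the path and N9-C8 measuring 1.33 Å. The new bonds end at C4-C6 measuring 1.42 Å at the product end of the path and C8-C1 measuring 1.39 Å. By bond order is meant the Wiberg bond order in the IAO basis, by charge the IAO charge, at B3LYP-D3(BJ)/def2-SVP. On that measure, C8-C1 has made 31% of its change in bond order at the transition state, and C4-C6 has made 18% of its change in bond order. For the ring bonds, C4-N2 has made 14% of its change in bond order, and N9-C8 has made 18% of its change in bond order. On average the four forming and breaking bonds stand at 20% of their change in bond order, and the transition state is early.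

What is the sequence along the path? Along the path C4-N2 lags behind C8-C1, and along the path N9-C8 lags behind C8-C1. For the two ring bonds, along the path C4-N2 and N9-C8 change together. In the calculation, the path runs in two stages through a single transition state, with no minimum between them. As for the electrons, partner B has given up 0.13 e of charge at the transition state, and partner A has taken up 0.13 e of charge at the transition state.

How high is the climb to this saddle point, and what does bending each partner into shape cost? Unless something else is named, barriers are counted from the complex of the two partners and given in electronic energy, in the gas phase, at ωB97M-V/def2-TZVP//B3LYP-D3(BJ)/def2-SVP. The calculation finds a 28.7 kcal/mol barrier in electronic energy above the complex of the two partners at ωB97M-V/def2-TZVP//B3LYP-D3(BJ)/def2-SVP in the gas phase. Counted from the separated molecules, the 23.1 kcal/mol of electronic energy to distort partner A, the 14.1 kcal/mol of electronic energy to distort partner B and the electronic interaction energy of -25.6 kcal/mol between them add up to the barrier of 11.6 kcal/mol in electronic energy above the separated molecules at B3LYP-D3(BJ)/def2-SVP in the gas phase. Where does the step end? The path closes with a -102.3 kcal/mol reaction energy in electronic energy between the minima at the two ends of the path at ωB97M-V/def2-TZVP//B3LYP-D3(BJ)/def2-SVP in the gas phase.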